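Which bonds have to be made and broken, and between which named atoms, in `C[Se@@:8](=[O:3])[CH2:1][CH2:4]C(F)(F)C(F)(F)F>>C[Se:8][OH:3].FC(F)(F)C(F)(F)[CH:4]=[CH2:1]`?

As drawn, from left to right, this step is a selenoxide syn elimination.

What is the reactant? It is `C[Se@@:8](=[O:3])[CH2:1][CH2:4]C(F)(F)C(F)(F)F`, a single molecule with selenium at its centre. Se8 carries three groups as drawn: a methyl group, the oxygen O3 through a double bond, and the carbon C1. The drawing also marks Se8 as a stereocentre. C1 is a methylene carbon joined to Se8 and to C4. C4 is a second methylene carbon, and one of its two hydrogens is the named H4. Its remaining bond goes to a pentafluoroethyl group, with two fluorines on the carbon attached to C4 and three on the terminal carbon.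

Which bonds change? One bond forms: H4-O3. Two bonds break: H4-C4 and C1-Se8. C4-C1, a single bond in the reactant, rises to a double bond. Se8-O3 drops to a single bond. The methyl group on Se8 and the pentafluoroethyl group on C4 stay out of these changes. All five changes belong to the same step.

What do the reacting atoms form at the saddle point? They form a ring of five atoms: Se8, O3, H4, C4 and C1.

What is new in the products? The step gives two molecules. One is the alkene `[CH2:1]=[CH:4]C(F)(F)C(F)(F)F`, with a methylene end at C1 and the pentafluoroethyl group on C4. The other is `C[Se:8][OH:3]`, in which O3 now bears the former H4.

On geometries from B3LYP-D3(BJ)/def2-SVP throughout: electronic energies in the gas phase, with barriers from the reactant at its lowest located minimum. Between M06-2X/def2-TZVP and ωB97M-V/def2-TZVP this step's barrier moves by +0.9 kcal/mol: from 23.4 kcal/mol to 24.3 kcal/mol. Eight of ten of the 57 steps of its class computed alike show a move between +0.4 kcal/mol and +1.1 kcal/mol, with a median of +0.8 kcal/mol: this step lies inside that span. Add the class's median to a barrier at M06-2X/def2-TZVP: in eight of ten or more of these steps the sum lay within 0.4 kcal/mol of the barrier at ωB97M-V/def2-TZVP; on a next step of the class allow for as much. For this step the sum is 24.2 kcal/mol and the barrier at ωB97M-V/def2-TZVP 24.3 kcal/mol: 0.1 kcal/mol apart, within the allowance; with nothing added the two barriers lie 0.9 kcal/mol apart; this step is itself among the 57 steps counted.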